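Two molecules, one ring to build. I start with what both paths share. The reactants are `CC(=O)[N-:9]/[N+:8](C)=[N:5]/C1CC1` and `Br[C:2]#[CH:1]`. In the nitrogen chain, N9 carries the acetyl group, N8 carries the methyl group, and N5 carries the cyclopropyl ring, with a double bond joining N5 and N8. In the alkyne, C2 carries the bromine and C1 carries the hydrogen. I keep those labels fixed throughout. N5 and N9 are the two ends of the chain, and each has to bond to one alkyne carbon. A ring closes that way. N8 stays bonded to N5 and N9. N5-N8 drops to a single bond on both paths. The carbon-carbon triple bond ends as a double bond on both paths. The acetyl, methyl and cyclopropyl groups stay on their nitrogens. Each product is a five-membered ring of three nitrogens and two carbons.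

Now the fork. Path 1 is `CC(=O)[N-:9]/[N+:8](C)=[N:5]/C1CC1.Br[C:2]#[CH:1]>>CC(=O)[N:9]1[N:8](C)[N:5](C2CC2)[CH:1]=[C:2]1Br`. Here N5-C1 forms and N9-C2 forms. The cyclopropyl-bearing nitrogen meets the hydrogen-bearing carbon, and the acetyl-bearing nitrogen meets the bromine-bearing carbon. The bromine ends on the carbon bonded to N9. Path 2 is `CC(=O)[N-:9]/[N+:8](C)=[N:5]/C1CC1.Br[C:2]#[CH:1]>>CC(=O)[N:9]1[N:8](C)[N:5](C2CC2)[C:2](Br)=[CH:1]1`. Here N5-C2 forms and N9-C1 forms. The pairs have swapped, and the bromine ends on the carbon bonded to N5. So the two paths differ in one thing: which nitrogen bonds to which carbon.

Several things stay open. How far have the new bonds come at each transition state? How high is each barrier? Which orientation has the smaller one? And how do the two products compare in energy?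

I need a measure for bond change before I follow the bonds. The bond orders are of Wiberg's kind, in the IAO basis, at B3LYP-D3(BJ)/def2-SVP.

I take path 1 to its saddle point. N5-C1 at the transition state of path 1, 2.06 Å, is shorter than N9-C2, 2.31 Å. How far has the bond change gone? The two forming bonds have made 29% of their change in bond order on average at the transition state of path 1. How evenly do the two bonds share it? The optimised structure has a synchronicity of 0.84 at the transition state of path 1.

Now path 2, with the same questions in the same order. N9-C1 at the transition state of path 2, 2.12 Å, is shorter than N5-C2, 2.29 Å. And the bond change? The two forming bonds have made 26% of their change in bond order on average at the transition state of path 2. The optimised structure here has a synchronicity of 0.89 at the transition state of path 2.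

Next come the energies. What follows is electronic energy at ωB97M-V/def2-TZVP on geometries from B3LYP-D3(BJ)/def2-SVP in the gas phase wherever nothing else is named, with each barrier counted from the separated molecules. I put the two barriers side by side. Going from path 2 to path 1 raises the barrier in electronic energy above the separated molecules at ωB97M-V/def2-TZVP//B3LYP-D3(BJ)/def2-SVP in the gas phase by 1.9 kcal/mol, from 13.0 kcal/mol to 14.9 kcal/mol. In the calculation, path 2 is favoured over path 1, of the paths computed.

And the two products? The reaction energy in electronic energy between the separate, relaxed molecules of the two sides at ωB97M-V/def2-TZVP//B3LYP-D3(BJ)/def2-SVP in the gas phase on path 1, -65.6 kcal/mol, is higher than that on path 2, -67.1 kcal/mol.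

What sets the two saddle points apart? I ask about bond change across the pair. The mean share of their change in bond order that the two forming bonds have made at the transition state of path 2, 26%, and that at the transition state of path 1, 29%, are about the same. Where do they stand along their paths? The transition state is early in both paths.

One more pair of barriers remains. The barrier in electronic energy above the separated molecules at B3LYP-D3(BJ)/def2-SVP in the gas phase on path 1, 8.2 kcal/mol, is higher than that on path 2, 6.6 kcal/mol.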